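How much of this transition state can somebody work out from the drawing alone, and how far off does such a guess land?

Let us go through it step by step, beginning with what the forecaster had. It was given the drawn structures and the bonds that change, and it saw no computed number of any kind. The drawing is `C/[N+:1]([CH2-:2])=[CH:7]/[C:6](C)=[O:8].c1coc([C:5]#[CH:9])n1>>C[N:1]1[CH2:2][C:5](c2ncco2)=[CH:9][C@@H:7]1[C:6](C)=[O:8]`. As drawn, from left to right, this step is a 1,3-dipolar cycloaddition of an azomethine ylide to an alkyne. Partner A is `[CH2-:2]/[N+:1](C)=[CH:7]\[C:6](C)=[O:8]`, which bears N1, C2, C6, C7 and O8, and partner B is `[CH:9]#[C:5]c1ncco1`, which bears C5 and C9.

Read the drawing atom by atom. C2 is a bare methylene end on N1. C7 sits on the other side of N1 and carries the acetyl group, whose carbonyl carbon is C6. C5 carries the oxazole ring, and C9 is the terminal alkyne carbon. The bonds C7-C9 and C2-C5 form in this step. The product holds a five-membered ring, and its ring double bond joins the two former alkyne carbons, while N1-C7 drops from a double to a single bond.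

Now the forecaster's reasoning. The forecaster reasoned that C2 was the strongly nucleophilic end of partner A. It thought that the acetyl group tempered C7. The forecaster argued that the oxazole ring made C9 the more electrophilic alkyne carbon. The forecaster concluded that C2-C5 would be the shorter forming bond and C7-C9 the longer one. Both forming bonds should still be long and the alkyne only slightly bent, so the forecaster judged the transition state early. The forecaster thought that bending the linear alkyne would cost energy, and it reasoned that some conjugation of the acetyl group would be lost. From these costs it guessed a barrier above the complex of the two partners.

Now we can open the calculation, starting at the saddle point. The optimised structure has a C7-C9 distance of 2.36 Å at the transition state. The forecast of 2.45 Å for C7-C9 turned out 0.09 Å too long, which counts as a hit. On the other side of the forming ring, the same structure has a C2-C5 distance of 2.42 Å. The forecast of 2.25 Å for C2-C5 turned out 0.17 Å too short. The guess that C2-C5 would be the shorter forming bond did not hold, as it is slightly the longer one. For scale, the finished ring then carries a C7-C9 distance of 1.52 Å at the product end of the path and a C2-C5 distance of 1.52 Å.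

Distances alone leave the electrons out, so we turn to them next. The bond orders are of Wiberg's kind, in the IAO basis and the charges are IAO charges, at B3LYP-D3(BJ)/def2-SVP. The saddle point carries C7-C9 with a bond order of 0.25 at the transition state and C2-C5 with a bond order of 0.22. On average the two forming bonds stand at 24% of their change in bond order. The blind forecast that the transition state would be early holds: this is an early transition state. At the transition state, C7-C9 and C2-C5 are about equally far along, and the path runs in one stage.

Look also at the bonds around them. Inside partner A, the computed structure shows C2-N1 with a bond order of 1.43 at the transition state, C7-C6 with a bond order of 1.13 and C6-O8 with a bond order of 1.72. The alkyne of partner B shows C9-C5 with a bond order of 2.51.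

What about charge between the partners? Partner A has given up 0.17 e of charge at the transition state, and partner B has taken up 0.17 e of charge at the transition state. The orbitals of the separate partners include the HOMO of partner A at -5.2 eV at B3LYP-D3(BJ)/def2-SVP and the LUMO of partner B at -1.3 eV at B3LYP-D3(BJ)/def2-SVP. The gap from the HOMO of partner A to the LUMO of partner B at B3LYP-D3(BJ)/def2-SVP, 3.9 eV, is smaller than the gap from the HOMO of partner B to the LUMO of partner A at B3LYP-D3(BJ)/def2-SVP, 5.5 eV.

That leaves the energies. Unless something else is named, an energy here is an electronic energy at ωB97M-V/def2-TZVP on geometries from B3LYP-D3(BJ)/def2-SVP in the gas phase and a barrier is counted from the complex of the two partners. Reshaping the partners comes first in this account. The electronic distortion energy of partner A at B3LYP-D3(BJ)/def2-SVP in the gas phase, 8.1 kcal/mol, and that of partner B, 8.5 kcal/mol, are about the same. Once reshaped, the two meet with an electronic interaction energy of -16.1 kcal/mol between the two distorted partners at the transition state at B3LYP-D3(BJ)/def2-SVP in the gas phase. The step as a whole carries a -63.4 kcal/mol reaction energy in electronic energy between the minima at the two ends of the path at ωB97M-V/def2-TZVP//B3LYP-D3(BJ)/def2-SVP in the gas phase.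

And how high is the climb itself? One set of structures, the saddle point and the minima on both sides as optimised at B3LYP-D3(BJ)/def2-SVP, gives a barrier in electronic energy above the complex of the two partners in the gas phase of 11.8 kcal/mol at B3LYP-D3(BJ)/def2-SVP, 12.0 kcal/mol at B3LYP-D3(BJ)/def2-TZVP, 9.8 kcal/mol at PBE0-D3(BJ)/def2-TZVP, 13.7 kcal/mol at ωB97X-D/def2-TZVP and 11.9 kcal/mol at ωB97M-V/def2-TZVP. The blind forecast of 10.5 kcal/mol for the barrier in electronic energy above the complex of the two partners at ωB97M-V/def2-TZVP//B3LYP-D3(BJ)/def2-SVP in the gas phase turned out 1.4 kcal/mol too low, which counts as a hit.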